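The bond to be made in `COC(=O)[C:1](/[CH:9]=[N:6]/c1ccoc1)=[N+:2]=[N-:7]>>COC(=O)[c:1]1[cH:9][n:6](-c2ccoc2)[n:7][n:2]1` is N6-N7, and the list of bonds to be broken is empty. As drawn, from left to right, this step is a ring closure of an alpha-diazoimine to a 1,2,3-triazole. The left side is one open-chain molecule, `COC(=O)[C:1](/[CH:9]=[N:6]/c1ccoc1)=[N+:2]=[N-:7]`, and the right side is one cyclic molecule, `COC(=O)[c:1]1[cH:9][n:6](-c2ccoc2)[n:7][n:2]1`. On the left, the diazo unit runs from C1 through N2 to the terminal N7, with the formal positive charge on N2 and the formal negative charge on N7. C1 is joined by a single bond to C9, and C9 by a double bond to the imine nitrogen N6. N6 and N7 stand at the two ends of a chain of five atoms, and the new N6-N7 bond closes it. The new ring of the product has five members, three nitrogen atoms and two carbon atoms. The product is drawn with zero formal charge on every atom. In the drawing of that ring with alternating bonds, C9-C1 gains double-bond character, and N6-C9 and C1-N2 each drop to a single bond. C1 carries the methyl ester group, C9 a hydrogen, and N6 a furan ring, bound through the carbon two bonds from the furan oxygen. The class is one in which one molecule becomes another; both reaction energies are differences between the reactant and the product, each at its lowest located minimum, product side less reactant side; the geometries, the harmonic frequencies and the energies all come from one level, B3LYP-D3(BJ)/def2-SVP in the gas phase; free energies are for ideal gases at 298.15 K, each species at 1 atm. In electronic energy the reaction energy is -12.0 kcal/mol, in free energy -9.3 kcal/mol: this step's correction comes to +2.7 kcal/mol. The entropy term alone comes to +1.7 kcal/mol: as many molecules leave as entered, and what changes is mostly vibration; zero-point energy and thermal enthalpy make up the other +1.0 kcal/mol of the correction. Across all classes, over 14,077 computed steps in which one molecule becomes another (none larger than 26 non-hydrogen atoms), 0.0 kcal/mol is the median correction, and from -1.7 kcal/mol to +2.8 kcal/mol lie four in five; without a class to go by, the estimate is the electronic reaction energy itself, give or take 2.8 kcal/mol. In this one class 92 steps are counted: median correction +3.1 kcal/mol, four fifths of them between +2.3 kcal/mol and +3.7 kcal/mol; this step lies inside that range. The finer rule puts the reaction energy in free energy of a further step of the class at its electronic reaction energy plus 3.1 kcal/mol, margin 0.8 kcal/mol, as far as that range reaches from the median; both margins are on the correction between the two kinds of energy, neither on the level's own error. On this step the coarser rule adds nothing: -12.0 kcal/mol against -9.3 kcal/mol computed, 2.7 kcal/mol apart, inside the coarser rule's margin of 2.8 kcal/mol. The class's rule on this step: -12.0 kcal/mol plus 3.1 kcal/mol gives -8.9 kcal/mol, 0.4 kcal/mol from the computed -9.3 kcal/mol, inside the class's margin of 0.8 kcal/mol; here the class's rule comes nearer.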